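`CC(C)/[CH:7]=[S+:4]/[O-:6].C/[CH:5]=[CH:2]/OC(F)(F)F>>CC(C)[C@H:7]1[S:4][O:6][C@@H:2](OC(F)(F)F)[C@@H:5]1C`

`CC(C)/[CH:7]=[S+:4]/[O-:6].C/[CH:5]=[CH:2]/C(F)(F)F>>CC(C)[C@@H:7]1[S:4][O:6][C@H:2](C(F)(F)F)[C@H:5]1C`

One class holds both reactions shown: taken from left to right as drawn, either one is a 1,3-dipolar cycloaddition of a sulfine (a thiocarbonyl oxide) to an alkene.

Common to both: the left-hand side has the same sulfine. C7 carries an isopropyl group and one hydrogen and is double-bonded to S4; S4 has a formal plus charge, and O6, on S4, a formal minus charge. Beside it stands an alkene with a C5-C2 double bond and a methyl group on C5. The right-hand side of each reaction is one neutral molecule, a five-membered ring running C7, S4, O6, C2, C5 and back to C7. Two bonds form: C7-C5 and O6-C2. C7-S4 drops to a single bond, C5-C2 drops to a single bond, and both formal charges are gone.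

Now the one thing to keep straight, the changed group. The trifluoromethoxy member has the trifluoromethoxy group on C2, joined through its oxygen; the trifluoromethyl member has the trifluoromethyl group on C2, joined through its carbon. On the left, C2 is an alkene carbon. On the right, it is a ring carbon bonded to O6 and C5. Either way the group stands directly on an atom whose bonds change, and two bonds away from C7.

In the solvent model no structure is relaxed again: reactants and products stand as optimised in the gas phase; reaction energies are ranked with their signs, the more negative being the lower, and not ranked at 1.0 kcal/mol or less apart; the reaction energies compared are electronic ones, from the single level B3LYP-D3(BJ)/def2-SVP; for both members the reaction energy is taken between the separate, relaxed molecules of the two sides, right-hand side less left-hand side.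

Taken in the gas phase, the reaction energy is -50.8 kcal/mol in the trifluoromethoxy member's case and -44.5 kcal/mol in the trifluoromethyl member's; the difference comes to 6.3 kcal/mol, and the lower value belongs to the trifluoromethoxy member.

In a conductor-like polarizable continuum model of acetonitrile, -47.7 kcal/mol is computed as the reaction energy of the trifluoromethoxy member, -40.4 kcal/mol as that of the trifluoromethyl member, so that the trifluoromethoxy member lies 7.3 kcal/mol lower.

On paper, the trifluoromethyl member's reaction forwards and the trifluoromethoxy member's backwards add up to an exchange, whose energy is the trifluoromethyl member's reaction energy less the trifluoromethoxy member's.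

On going from the gas phase to the conductor-like model of acetonitrile the reaction energy of the trifluoromethoxy member shifts by +3.1 kcal/mol, the one of the trifluoromethyl member by +4.1 kcal/mol: the difference goes from +6.3 kcal/mol to +7.3 kcal/mol, a change of 1.0 kcal/mol.

Within the class (480 counted pairs from 376 reactions), the median sizes are 3.4 kcal/mol for the shift of a reaction energy and 0.6 kcal/mol for the change of a difference; in eight pairs out of ten the change stays at 1.1 kcal/mol or less; a lower member is named in the gas phase in 374 pairs; in the conductor-like model of acetonitrile that member stays lower in 338, gives way in none, and the call is too close in 36; that count includes this pair.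

If a further pair from the class is to be judged, no correction is applied: the difference in the gas phase is taken over in the conductor-like model of acetonitrile, and eight times out of ten that misses by 1.1 kcal/mol or less; of the 374 ranked pairs the ranking survives in 338; single reaction energies are shifted at least twice as much, 3.4 kcal/mol against 0.6 kcal/mol in the median; the 1.1 kcal/mol reflects how the differences scatter, not how accurate the continuum model is.

Held against that rule, this pair's difference changes by 1.0 kcal/mol, within the rule's 1.1 kcal/mol; and the trifluoromethoxy member keeps the lower reaction energy from the gas phase to the conductor-like model of acetonitrile.

How often such an estimate holds was counted on some computed cases of the class; for further cases it may hold less often.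

A basis as small as def2-SVP describes oxidised sulfur poorly. With the geometries unchanged, a better level, ωB97M-V/def2-TZVP, gives gas-phase reaction energies of -41.7 kcal/mol for the trifluoromethoxy member and -35.2 kcal/mol for the trifluoromethyl member.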